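`[c:10]12[c:4]([cH:3]ccc1ncc[cH:8]2)-[n:7]1[c:2]2[cH:5]c(c(OC)c(c2c[cH:9]1)OC)OC`

Start with the neighbours of the moving part, the bond N7-C4 in this molecule: `[c:10]12[c:4]([cH:3]ccc1ncc[cH:8]2)-[n:7]1[c:2]2[cH:5]c(c(OC)c(c2c[cH:9]1)OC)OC`. Around N7-C4, C9 bears a hydrogen, C2 belongs to a fused ring, C3 bears a hydrogen and C10 belongs to a fused ring. That bond joins the indole nitrogen to the carbocyclic ring of a quinoline, and the three methoxy groups sit out on the far edge of the indole benzene ring. The motion is a biaryl-type turn through the plane. Going through the plane brings C2 past C3 and C9 past C10. The structures and energies were produced by a neural network potential, OrbMol v2.

The forecaster saw no bulky group beside the axis and took the methoxy groups, pointing away on the far edge, as mere electronic tuning, which left hydrogens as the only source of hindrance. It pictured two contacts in the flat form: H5 pushed toward H3 by the indole geometry, tighter than the ortho hydrogens of a biaryl, and H9 facing the peri hydrogen H8, softened somewhat by the outward splay of the five-membered ring. Together these reminded it of an aryl naphthalene passing through the plane, eased a little by that five-membered ring. The nitrogen lone pair seemed already committed to the indole, so conjugation with the aryl ring offered little reward for flatness. Angle bending and ring buckling looked able to relieve the flat form, which pointed to a moderate barrier, well short of giving stable atropisomers. For the start it pictured a strongly twisted form short of perpendicular, with the peri contact dominating and residual conjugation pulling it back a little.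

On to the calculation, geometry first. The twist about N7-C4 moves from about 70° at the outset to 6° at the top and to about 70° at the finish. The guess for the twist at the start, 68°, lay about 2° too narrow. The torsion C2-N7-C4-C10 is 174° at the top. Where C2 passes C3, H5···H3 closes to 1.75 Å at the top, and where C9 passes C10, H9···H8 closes to 1.73 Å at the top. At the outset the angle N7-C4-C3 is 120°, at the top 119°, at the finish 120°. N7-C4 keeps the value 1.42 Å from start to end. The potential was trained to match ωB97M-V in def2-TZVPD. Now the energies, the part that counts for these notes. Barriers start from the starting form, as gas-phase electronic energy. The path climbs over a barrier of 18.2 kcal/mol. The path started from a single starting conformer. On the barrier the forecaster offered 10.5 kcal/mol, which is 7.7 kcal/mol too low. The end minus the start is 0.1 kcal/mol, too little to call one the lower. A second flat form, C2 beside C10, was left out.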